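The question is how high the saddle point of this step lies and how its bonds stand there. The forecaster saw only the structures, the bonds that change, the level and the medium, and it saw no number of the calculation. The step as drawn is `[Cl:2][C:8][Cl:9].C[C:6](C)=[CH:7]C(=O)C(F)(F)F>>C[C:6]1(C)[C@@:8]([Cl:2])([Cl:9])[C@H:7]1C(=O)C(F)(F)F`. As drawn, from left to right, this step is an addition of a singlet carbene to an alkene (cyclopropanation). Partner A is `[Cl:2][C:8][Cl:9]`, which bears Cl2, C8 and Cl9, and partner B is `C[C:6](C)=[CH:7]C(=O)C(F)(F)F`, which bears C6 and C7.

C6 and C7 are joined by the double bond of partner B. C6 carries two methyl groups, and C7 carries one hydrogen and the trifluoroacetyl group. C8 carries the two chlorine atoms and nothing else. The bonds C8-C6 and C8-C7 form in this step, and C6-C7 drops to a single bond. The drawn product holds a three-membered ring. Nothing leaves, and every atom of the two reactants ends in the one product. In the transition state the carbonyl of the trifluoroacetyl group lies s-cis to the C6-C7 double bond.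

The forecaster pictured a single transition state with no intermediate. It thought the empty p orbital of the electrophilic carbene would point at the pi system. It reasoned that the two methyl groups should enrich the double bond and that the trifluoroacetyl group should drain density from it. It judged the alkene a moderately poor one overall. The forecaster reasoned that the s-cis path would retain conjugation and add no severe hindrance. Such an alkene should put the barrier over that of a simple alkene, and the reactive carbene and the strongly exothermic reaction should hold it down.

For the geometry, the carbene would lean toward one end of the alkene. The forecaster assumed that C6 had a small pi coefficient and that C7 carried the larger coefficient of the highest occupied orbital of the alkene. It expected C8-C7 to form first and more fully and C8-C6 to lag. The forecaster reasoned that both distances would stay longer than the final ring bonds and that the alkene would stay close to flat. It concluded that the large exothermicity and these distances should make the transition state early.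

The energies come first. What follows is electronic energy at ωB97M-V/def2-TZVP on geometries from B3LYP-D3(BJ)/def2-SVP in the gas phase wherever nothing else is named, with each barrier counted from the separated molecules. For the step as a whole the calculation gives a reaction energy of -63.1 kcal/mol in electronic energy between the separate, relaxed molecules of the two sides at ωB97M-V/def2-TZVP//B3LYP-D3(BJ)/def2-SVP in the gas phase. On the climb, the computed surface has a 3.6 kcal/mol barrier in electronic energy above the complex of the two partners at ωB97M-V/def2-TZVP//B3LYP-D3(BJ)/def2-SVP in the gas phase. Next comes a -1.3 kcal/mol barrier in electronic energy above the separated molecules at ωB97M-V/def2-TZVP//B3LYP-D3(BJ)/def2-SVP in the gas phase. The blind forecast of 8.0 kcal/mol for the barrier in electronic energy above the separated molecules at ωB97M-V/def2-TZVP//B3LYP-D3(BJ)/def2-SVP in the gas phase lies 9.3 kcal/mol over the calculated value.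

On the cost of reshaping the two molecules, the electronic distortion energy of partner A at B3LYP-D3(BJ)/def2-SVP in the gas phase, 0.1 kcal/mol, is smaller than that of partner B, 2.0 kcal/mol. Against that cost stands an electronic interaction energy of -8.9 kcal/mol between the two distorted partners at the transition state at B3LYP-D3(BJ)/def2-SVP in the gas phase. The orbitals of the separate molecules come next. Partner A has the HOMO of partner A at -7.1 eV at B3LYP-D3(BJ)/def2-SVP and the LUMO of partner A at -3.4 eV at B3LYP-D3(BJ)/def2-SVP. Partner B has the HOMO of partner B at -7.5 eV at B3LYP-D3(BJ)/def2-SVP and the LUMO of partner B at -2.3 eV at B3LYP-D3(BJ)/def2-SVP. Across the two partners, the gap from the HOMO of partner A to the LUMO of partner B at B3LYP-D3(BJ)/def2-SVP, 4.8 eV, is larger than the gap from the HOMO of partner B to the LUMO of partner A at B3LYP-D3(BJ)/def2-SVP, 4.1 eV.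

Now the distances. For the bond to C6, the optimised structure shows C8-C6 measuring 2.35 Å at the transition state. The forecast of 2.60 Å for C8-C6 is 0.25 Å longer than the calculated value. The bond to C7 comes in with C8-C7 measuring 2.67 Å. The forecast of 2.20 Å for C8-C7 is 0.47 Å shorter than the calculated value. The path ends with C8-C6 measuring 1.50 Å at the product end of the path and C8-C7 measuring 1.52 Å.

How far have the bonds come? The charges are IAO charges and the bond orders are of Wiberg's kind, in the IAO basis, at B3LYP-D3(BJ)/def2-SVP. The double bond of partner B shows a C6-C7 bond order of 1.52 at the transition state. The bonds to chlorine show a Cl2-C8 bond order of 1.26 and a C8-Cl9 bond order of 1.24. The two new bonds show a C8-C6 bond order of 0.19 and a C8-C7 bond order of 0.17. In terms of progress, C8-C6 stands at 17% of its change in bond order, and C8-C7 stands at 15% of its change in bond order. On average the two forming bonds stand at 16% of their change in bond order, with a synchronicity of 0.94 at the transition state. As to the position on the path, the blind forecast that the transition state would be early holds: the saddle point is early.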